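The ring of atoms in which the bonds change can be read off the labelled reaction `[N-:5]=[N+:8]=[O:3].C=CCOC(=O)[CH:9]=[CH2:1]>>C=CCOC(=O)[C@@H:9]1[O:3][N:8]=[N:5][CH2:1]1`. At the transition state the reacting atoms form a ring of five atoms, and the ester carbonyl group is s-cis to the reacting double bond beside it. Three of these atoms come from `[N-:5]=[N+:8]=[O:3]`, an open chain of N5, N8 and O3 with N8 in the centre. The other two come from `C=CCOC(=O)[CH:9]=[CH2:1]`: C9, the alkene carbon that carries the ester group, and C1, the methylene end of the same double bond. As drawn, N5 carries a formal negative charge, N8 carries a formal positive charge and O3 carries none, and the chain is written with two double bonds. The two ends of the chain are the atoms that reach the alkene. Two bonds form in this step, O3-C9 and N5-C1, so the oxygen end lands on the carbon with the ester group and the nitrogen end lands on the methylene carbon. C9-C1 drops to a single bond. O3-N8 drops to a single bond. N5-N8 is drawn double on both sides of the arrow, and the formal charges of the chain are gone in the product `C=CCOC(=O)[C@H:9]1[CH2:1][N:5]=[N:8][O:3]1`. The ring of that product, as drawn, has five members, in the order C9, O3, N8, N5, C1. No hydrogen moves: C9 keeps its one hydrogen and C1 keeps its two. C9 ends up with four different groups, namely hydrogen, the ester group, O3 and C1, so it is a stereocentre. The allyl group keeps its own double bond, and the ester group is drawn the same on both sides. The whole change is one step, with one saddle point between the complex of the two partners and the ring.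

No structure was relaxed in a solvent: each number there rests on single points at the gas-phase geometries and is set against the gas phase; energies are electronic, at B3LYP-D3(BJ)/def2-SVP, the barrier counted from the complex of the two partners; 0.5 kcal/mol or less counts as about the same. The calculation finds a barrier of 27.1 kcal/mol in the gas phase. In the conductor-like model acetonitrile lowers the barrier by 0.3 kcal/mol and toluene lowers it by 0.1 kcal/mol: both count as about the same as in the gas phase. In SMD acetonitrile lowers the barrier by 1.1 kcal/mol and toluene lowers it by 0.5 kcal/mol: the second counts as about the same as in the gas phase. The two continuum models part most for acetonitrile: SMD gives a barrier 0.8 kcal/mol lower than the conductor-like model. Charges are IAO charges. The labelled atoms are N5, N8 and O3 of the three-atom chain and C9 and C1 of the alkene: at them O3-C9 forms, N5-C1 forms, O3-N8 drops to a single bond, C9-C1 drops to a single bond, and N5-N8 is drawn double on both sides. At the transition state the labelled atoms bear 0.27 e less charge, signs aside, than at the reactant end of the path. Take 100 steps computed alike whose labelled atoms bear over 0.10 e less charge, signs aside, at the transition state: acetonitrile in the conductor-like model lowers the barrier in 31 of them, leaves it about the same in 36 and raises it in 33; this step is among the 36 with about the same barrier; in SMD acetonitrile lowers this step's barrier.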